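In `CC(C)C[C:5]#[C:4][CH2:6][N+:3](C)(C)[O-:9]>>CC(C)C[C:5](=[C:4]=[CH2:6])[O:9][N:3](C)C`, the bond to be made is C5-O9 and the bond to be broken is C6-N3. The step drawn here, read from left to right, is a [2,3] shift of propargylamine N-oxides to O-allenyl hydroxylamines. The reactant `CC(C)C[C:5]#[C:4][CH2:6][N+:3](C)(C)[O-:9]` is an amine oxide in which N3 bears a formal positive charge and O9 a formal negative charge. Besides O9, N3 carries two methyl groups and the methylene carbon C6. C6 is joined to C4, one end of the alkyne, and the other end of the alkyne, C5, carries an isobutyl group. Neither alkyne carbon bears a hydrogen. The chain between the two atoms of the new bond runs from O9 through N3, C6 and C4 to C5. In the product `[CH2:6]=[C:4]=[C:5](CC(C)C)[O:9][N:3](C)C`, C5, C4 and C6 make up an allene with C4 as its middle carbon. C4-C6 rises to a double bond, and C5-C4, a triple bond in the reactant, is a double bond in the product. C5 is the substituted end of the allene, bearing the isobutyl group and O9, and C6 is its unsubstituted methylene end. The product has no formal charge on N3 or O9. The level is B3LYP-D3(BJ)/def2-SVP throughout, and the kind of energy is electronic; each barrier stands above the reactant at its lowest located minimum; a solvent model enters by single points alone, on the geometries optimised in the gas phase. This step's barrier stands at 13.5 kcal/mol in the gas phase and at 16.4 kcal/mol in a conductor-like polarizable continuum model of toluene, a shift of +2.9 kcal/mol with the change of medium. With 36 steps of this class counted, this change of medium moves the barrier by +1.6 kcal/mol in the median; +1.1 kcal/mol to +2.5 kcal/mol covers eight of ten steps; this step, itself counted, lies above that span. With a further step of the class in view, add 1.6 kcal/mol to the value in the gas phase, and the result estimates that step's barrier in the conductor-like model of toluene, plus or minus 0.9 kcal/mol (so far does the span reach from its median); the margin is on the shift alone, not on how true the continuum model is; the margin of this class is larger than half of its median shift (0.9 kcal/mol against 1.6 kcal/mol): in eight of ten counted steps the barrier shifts the same way, by +1.1 kcal/mol at one end and +2.5 kcal/mol at the other, so the class gives the direction and not the size. On the present step 13.5 kcal/mol plus 1.6 kcal/mol comes out at 15.1 kcal/mol, beside 16.4 kcal/mol computed in the conductor-like model of toluene; the gap, 1.3 kcal/mol, lies outside the margin; with nothing added the gap would be 2.9 kcal/mol. B3LYP-D3(BJ)/def2-SVP puts this step's gas-phase barrier too low: on the same geometries ωB97M-V/def2-TZVP gives 23.7 kcal/mol.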